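A: Which bonds change in this step? `O=c1cc(-c2ccc([CH:7]=[O:5])cc2)nc2ccccn12.[MnH:1]<-1<-2(<-[C-]#[O+])(<-[NH:6](CC[P:2]1(C(C)C)C(C)C)CC[P:8]2(C(C)C)C(C)C)<-[C-]#[O+]>>[Mn+:1]<-1<-2(<-[NH:6](CC[P:2]2(C(C)C)C(C)C)CC[P:8]1(C(C)C)C(C)C)(<-[C-]#[O+])<-[C-]#[O+].O=c1cc(-c2ccc([CH2:7][O-:5])cc2)nc2ccccn12`

B: In the drawing C7-H1 forms, and Mn1-H1 breaks.

A: What sits on the metal?

B: In the starting complex Mn1 holds two carbon monoxide ligands and an amine pincer with two diisopropylphosphino arms. H1 is the hydride on Mn1, N6 carries H6, and the arms end at P2 and P8.

A: And the other partner?

B: An aromatic aldehyde, with C7 as its carbon and O5 as its oxygen. A benzene ring joins it to a fused ring system that bears a carbonyl group. The two molecules form a single complex at the start.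

A: What kind of step is this?

B: What happens here is the shift of a hydride from a pincer complex of manganese to a carbonyl group, as far as the ion pair.

A: How was it computed?

B: Both energies and geometries were obtained with a neural network potential, OrbMol v2. The complex was taken as a singlet throughout.

A: And the forecast?

B: The forecaster had the structures, the type of step, the method and a remark on the start, and no number. The forecaster judged the hydride strongly electron rich, with the phosphine arms and the amine donating to the metal and the bond to H1 loosened. It reasoned that the carbon monoxide ligands withdrew some density, which tempered this hydricity, but it mistakenly held that this also stabilised the cationic fragment that formed, whereas such withdrawal destabilises the cation relative to the hydride complex. It expected the electron-poor fused ring system to make C7 more electrophilic and, mistakenly, to help spread the negative charge developing on O5; C7 becomes saturated, so the rings can stabilise that charge inductively but cannot delocalise it by conjugation. It named charge separation in the gas phase as the main cost, but reasoned that H6, staying on N6, would form a hydrogen bond to O5 and lower the barrier substantially, with the saddle reached before full separation. It judged that the aldehyde was probably already docked by this hydrogen bond at the start, which meant giving up some association energy, and it settled on a moderate barrier. It expected a saddle somewhat late in the stretching of Mn1-H1, with the forming bond to C7 still long.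

A: What did the calculation find?

B: OrbMol v2 aims to copy ωB97M-V/def2-TZVPD; a small network trained at that level on like steps corrected its electronic energies. The electronic energies contain no zero-point energy, and a hydrogen moves in this step. Numbers mean gas-phase electronic energy, measured from the first minimum. This step has an activation barrier of 4.4 kcal/mol. Just one starting conformer and arrangement of the partners was followed.

A: How did the forecast do on that?

B: For the barrier the forecast was 13.0 kcal/mol, 8.6 kcal/mol too high.

A: And how do the two ends compare?

B: The end minus the start is 0.1 kcal/mol, too little to call one the lower. The step ends at an ion pair, in which O5 is held by H6 on N6. At the end H1 still bridges to Mn1, though the drawing shows no bond. No bond lengths are given for the start and the end, as too few were checked.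

A: What does the top of the barrier look like around the metal?

B: Mn1-N6 is 2.13 Å at the top of the barrier, and Mn1-P2 is 2.29 Å at the top of the barrier. At the top of the barrier Mn1-P8 stands at 2.28 Å. O5-C7 stands at 1.24 Å at the top of the barrier, and N6-H6 comes to 1.03 Å at the top of the barrier. O5···H6 comes to 1.81 Å at the top of the barrier.

A: And the moving hydrogen?

B: At the top of the barrier C7-H1 stands at 1.65 Å. For C7-H1 in the transition structure the forecast was 1.60 Å, 0.05 Å too short. At the top of the barrier Mn1-H1 is 1.70 Å. For Mn1-H1 at the saddle the guess stood at 1.77 Å, 0.07 Å too long.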